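`[Au+:4]<-1(<-[C:7](#[C:1]1c1c(c(C2=[N:5]N(C(=O)CCCC)CC2)cc(c1)OC)[NH2:3])C)<-[P:2](C(C)C)(C(C)C)C(C)C`

I begin with what stays put. Au4 keeps P2 on both sides. The benzene ring keeps its methoxy group. The ring holding N5 keeps its pentanoyl group on the neighbouring nitrogen. Now I look at the whole step: `[Au+:4]<-1(<-[C:7](#[C:1]1c1c(c(C2=[N:5]N(C(=O)CCCC)CC2)cc(c1)OC)[NH2:3])C)<-[P:2](C(C)C)(C(C)C)C(C)C>>[Au:4]([C:1]1=[C:7](C)[NH2+:3]c2c(C3=[N:5]N(C(CCCC)=O)CC3)cc(OC)cc21)<-[P:2](C(C)C)(C(C)C)C(C)C`. The step is the closure of a five-membered ring by a neighbouring heteroatom on a gold-bound alkyne. I read the metal first. The ligands of Au4 at the start include triisopropylphosphine. Its other partner is the C1-C7 triple bond, held side-on. The origin of the energies and structures is a neural network potential named OrbMol v2. Now the organic part. C7 carries a methyl group. C1 sits on a benzene carbon. The benzene carbon beside it bears N3, which carries H3 and a second hydrogen. The next benzene carbon bears the ring holding N5. The whole carries a single positive charge, and the counterion was left out. Which atoms move? As the drawing has it, C7-N3 forms while Au4-C7 breaks. At the end Au4 sits on C1 alone, opposite P2 in the drawing. C1, C7, N3 and two benzene carbons form the new ring. N3 keeps both its hydrogens and carries the positive charge.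

The drawing leaves the shape open, and I ask. How far has N3 come at the saddle point? At the saddle point C7-N3 is 2.32 Å, in the second minimum 1.50 Å. Does Au4 let go of C7 before N3 arrives? Au4-C7 is 2.72 Å at the saddle point, against 2.31 Å in the first minimum and 3.08 Å in the second minimum. What happens to the hold on C1? At the saddle point Au4-C1 measures 2.11 Å; it is 2.32 Å in the first minimum and 2.06 Å in the second minimum. What becomes of the triple bond? C1-C7 is 1.22 Å in the first minimum, 1.26 Å in the transition state and 1.34 Å in the second minimum. How does the metal swing along the way? The angle Au4-C1-C7 moves from 74° in the first minimum to 105° at the saddle point and to 128° in the second minimum. Does P2 stay firmly on Au4? Au4-P2 comes to 2.31 Å in the transition structure, against 2.30 Å in the first minimum and 2.32 Å in the second minimum. Does H3 stay near N5 throughout? The distance H3···N5 is 2.0 Å in the first minimum, 2.0 Å at the saddle and 2.5 Å in the second minimum.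

Now the energies. OrbMol v2 aims to copy ωB97M-V/def2-TZVPD; a small network taught at this level on similar steps corrected the electronic energies. What does the climb cost? Gas-phase electronic energy is meant, measured from the starting form, unless said otherwise. I read a climb of 15.9 kcal/mol in electronic energy to the saddle point and a barrier of 16.1 kcal/mol in free energy (298 K, one atmosphere, low modes treated after Grimme). The barrier comes from one initial conformer. Does the step run downhill? The second minimum sits 10.7 kcal/mol below the first in electronic energy. In free energy at 298 K, end minus start is -7.7 kcal/mol. The correction enters the electronic energy only, and the thermal terms are the potential's own. Zero-point energy is left out of the electronic energies. I also note a barrier of 26.6 kcal/mol in electronic energy for the way back. The earlier and later steps of the cycle were not computed.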